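The forecaster had only the drawings to go on: the ring compound `O=C[c:6]1[cH:2][n:9][cH:4][nH:5]1`, the open chain `[H]/N=C(\C=O)[CH-][N+]#C`, the list of bonds that change, and the method to be used. It saw no energy, no distance and no geometry from the calculation.

Anyone can read the outline off those drawings. The starting material is a five-membered ring with a formyl group on C6. C6 is joined to C2 on one side and to N5, the nitrogen that carries hydrogen, on the other. C4 sits between N5 and N9. In this step C4-N5 breaks and the ring opens to a chain. As drawn, the chain carries a negative formal charge on C2 and a positive one on N9, with C4 at the free end. No new bond appears between atoms that were apart in the ring.

The forecaster reasoned that nothing forms to pay for the bond that is cut. It expected the stabilization of the ring to be given up entirely, and it expected a charge-separated chain to lie high above the ring. The forecaster thought that the formyl group would take up some of the charge on the chain (a mistake, since the negative charge on C2 can delocalize onto N5 but not into a group on C6), but it judged that this could not make up for opening the ring. From an expensive product the forecaster inferred that the transition state should look like the open chain. It therefore expected C4-N5 to be stretched beyond an ordinary single bond at the top of the path. On the same grounds the barrier was expected to be of the size that the opening of such a ring should demand, and the forecaster thought the formyl group would trim it only slightly.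

Now to the calculation, geometry before energy. The path has a single stage, and the saddle point has a single imaginary frequency of 206i cm-1. In the ring the calculation gives a C4-N5 distance of 1.35 Å at the reactant end of the path. At the top it gives a C4-N5 distance of 2.58 Å at the transition state. For what follows, the charges are IAO charges and the bond orders are of Wiberg's kind, in the IAO basis, at B3LYP-D3(BJ)/def2-SVP. The breaking bond is left with a C4-N5 bond order of 0.23 at the transition state, and C4-N5 stands at 90% of its change in bond order. Its neighbours show an N9-C4 bond order of 2.14, a C6-N5 bond order of 1.73 and a C6-C2 bond order of 1.14. The nitrogen that is set free carries -0.21 e on N5 at the reactant end of the path and -0.43 e on N5 at the transition state.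

What does the opening cost? For the energies, the level is ωB97M-V/def2-TZVP//B3LYP-D3(BJ)/def2-SVP in the gas phase and the energies are given in electronic energy, unless something else is named; a barrier is counted from the minimum at the reactant end of the path. The calculation gives a barrier of 75.8 kcal/mol in electronic energy above the minimum at the reactant end of the path at ωB97M-V/def2-TZVP//B3LYP-D3(BJ)/def2-SVP in the gas phase. For the whole step it gives a reaction energy of 73.6 kcal/mol in electronic energy between the minima at the two ends of the path at ωB97M-V/def2-TZVP//B3LYP-D3(BJ)/def2-SVP in the gas phase.

The guesses can now be taken one at a time. On the place of the saddle point along the path, the blind forecast that the transition state would be late holds: the saddle point is late. On the length of the breaking bond, the blind forecast of 2.10 Å for C4-N5 at the transition state came out 0.48 Å too short. On the height of the climb, the blind forecast of 72.0 kcal/mol for the barrier in electronic energy above the minimum at the reactant end of the path at ωB97M-V/def2-TZVP//B3LYP-D3(BJ)/def2-SVP in the gas phase came out 3.8 kcal/mol too low.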